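On seeing `[H]/N=[CH:4]/[NH:9]O`, the forecaster thought of a four-centre loss of a hydrogen molecule. The drawn structures say what has to happen. H4 sits on C4, H9 sits on the neighbouring N9, and both leave the skeleton. C4-H4 breaks, N9-H9 breaks, and H9-H4 forms as the new bond of `[H][H]`. What stays behind is `N=[C:4]=[N:9]O`, in which N9-C4 rises to a double bond. The imine nitrogen on the other side of C4 keeps its hydrogen, and the hydroxyl group stays on N9.

The forecaster reasoned that such an elimination through a tight ring of four atoms would be costly whatever the substrate. It reasoned that the two hydrogens would have to meet across the bond between their carriers while both old bonds stretch. The forecaster judged that neither hydrogen would be acidic or hydridic enough to help much, and it thought that the hydroxyl group on N9 would give only a small polar assist. The barrier was therefore expected to be the usual one for eliminations of this kind. For the geometry, the forecaster pictured the new bond between the hydrogens as largely made at the saddle point. The bond from N9 to its hydrogen should by then be stretched well past its normal length. The forecaster concluded that the transition state would look like the products, and it guessed a late one.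

Now to the optimised structures, starting with the ring. The reacting atoms C4, N9, H9 and H4 do close a ring of four atoms at the saddle point, and the path has a single stage. The vibration that carries the molecule over the top has a single imaginary frequency of 1489i cm-1.

The two hydrogens come next. At the saddle point the calculation places an H9-H4 distance of 0.98 Å at the transition state, to be set beside an H9-H4 distance of 0.76 Å at the product end of the path. On this distance, the blind forecast of 1.05 Å for H9-H4 at the transition state came out 0.07 Å too long, which counts as a hit.

The bond from nitrogen to hydrogen starts from an N9-H9 distance of 1.02 Å at the reactant end of the path. In the saddle-point geometry there is an N9-H9 distance of 1.52 Å at the transition state. The forecast of 1.35 Å for N9-H9 came out 0.17 Å too short.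

For completeness, the third bond of the set goes from a C4-H4 distance of 1.10 Å at the reactant end of the path to a C4-H4 distance of 1.41 Å at the transition state.

Distances are one way to see how much of the change is done; bond orders are another. A word on terms: by bond order is meant the Wiberg bond order in the IAO basis, by charge the IAO charge, at B3LYP-D3(BJ)/def2-SVP. Counted that way, N9-H9 has covered 68% of the way to its product bond order at the transition state, while H9-H4 has covered 40% of the way to its product bond order. For the bond from carbon to hydrogen, C4-H4 has covered 53% of the way to its product bond order. The skeleton bond that is left behind shows a bond order of 1.48 for N9-C4. Over the whole set, the three forming and breaking bonds have made 53% of their change in bond order on average. As to where on the path the saddle point lies, the blind forecast that the transition state would be late does not hold: this is a central transition state.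

What remains is the height of the climb. The convention for the energies is this: the level is ωB97M-V/def2-TZVP//B3LYP-D3(BJ)/def2-SVP in the gas phase and the energies are given in electronic energy, unless something else is named; a barrier is counted from the minimum at the reactant end of the path. Between the two ends, the computed path has a 43.9 kcal/mol reaction energy in electronic energy between the minima at the two ends of the path at ωB97M-V/def2-TZVP//B3LYP-D3(BJ)/def2-SVP in the gas phase. Getting over the top of the four-atom ring costs a barrier of 91.6 kcal/mol in electronic energy above the minimum at the reactant end of the path at ωB97M-V/def2-TZVP//B3LYP-D3(BJ)/def2-SVP in the gas phase. Set against that figure, the blind forecast of 80.0 kcal/mol for the barrier in electronic energy above the minimum at the reactant end of the path at ωB97M-V/def2-TZVP//B3LYP-D3(BJ)/def2-SVP in the gas phase came out 11.6 kcal/mol too low.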